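What did the forecaster think on seeing `C=[C:1](O)[N:2](N)[C:6](=O)[OH:5]` beside `C=[C:1](O)[OH:5]` and `N[N:2]=[C:6]=O`? The forecaster pictured a hydroxyl oxygen handed from one carbon to another across a small ring. I keep that thought and check the drawing myself.

In the reactant C1 is bonded to N2. N2 is bonded to C6. C6 bears the hydroxyl oxygen O5. In the products O5 sits on C1, and N2 and C6 stay in one molecule. So C1-O5 forms. N2-C1 breaks. C6-O5 breaks. The reacting atoms C1, N2, C6 and O5 close a ring of four atoms at the transition state. That is all I can read off the lines.

Now the forecaster's reasoning, one guess at a time. The forecaster reasoned that a migration through so tight a ring would have poor overlap, so it expected the barrier to be large whatever the substituents. It thought that C1 would not pull strongly on the incoming oxygen. It judged that N2 should leave moderately well, because the developing cumulated product would steady it. It reasoned that the carbonyl oxygen on C6 would help O5 to depart. From these points the forecaster guessed a value for the barrier.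

On the geometry the forecaster argued that the ring would keep both partial bonds to O5 long. It expected the forming bond to O5 to be the more stretched of the two, and it expected the breaking bond to O5 to be somewhat shorter but already well stretched. It pictured both bonds as roughly equally made and broken, so it guessed a central transition state.

I commit to nothing beyond that. Next comes the calculation.

The saddle point and the energies are the RGD1 data set's: electronic energies at B3LYP-D3/TZVP in the gas phase, each side as the set optimised it, each molecule on its own. The set assigned the saddle point to this reaction with a trained classifier and reports no path followed from it at a DFT level. Bond orders (Wiberg, IAO basis) and IAO charges are ours, at B3LYP-D3(BJ)/def2-SVP on the set's geometries.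

I look at the ring at the saddle point. The calculation gives C1-O5 at 1.60 Å and N2-C1 at 1.66 Å and C6-O5 at 1.82 Å at the transition state. I want the bond orders on the same ring. The calculation gives C1-O5 with a bond order of 0.64 and N2-C6 with a bond order of 1.45. On the two breaking bonds: the bond order of C6-O5 at the transition state, 0.41, is smaller than that of N2-C1, 0.59. On how far these two have come: at the transition state, N2-C1 is less advanced than C6-O5. For the ring as a whole: on average the three forming and breaking bonds stand at 56% of their change in bond order at the transition state.

How is the charge spread over the ring? The calculation puts a charge of -0.47 e on O5 and a charge of 0.55 e on C6.

Now the energies. How high is the saddle point? The calculation gives a barrier above the reactant that comes to 81.1 kcal/mol. What does the step cost between the two sides? The calculation gives a 36.6 kcal/mol reaction energy. And the way back? The calculation gives a reverse barrier above the separate products that comes to 44.4 kcal/mol.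

I go through the verdicts item by item. On the look of the transition state: the blind forecast that the transition state would be central holds: the saddle point is central. On the breaking bond to O5: the blind forecast of 1.82 Å for C6-O5 at the transition state is exactly the calculated value and counts as a hit. On the forming bond to O5: the forecast of 1.98 Å for C1-O5 is 0.38 Å longer than the calculated value. On the height of the saddle point: the blind forecast of 43.0 kcal/mol for the barrier lies 38.1 kcal/mol under the calculated value.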